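Trace the step `c1ccc([C:9]#[N+:1][CH2-:2])cc1.C/[CH:6]=[CH:5]\CC#N>>C[C@H:6]1[C:9](c2ccccc2)=[N:1][CH2:2][C@H:5]1CC#N` along its path from the reactant end to the product end, and state where its transition state lies and how high its barrier is.

At the reactant end of the path the two partners stand as drawn. C9 and C6 are unbonded, and so are C2 and C5. In `c1ccc([C:9]#[N+:1][CH2-:2])cc1` the carbon C9 carries the phenyl ring and is triply bonded to N1, which bears a positive formal charge; N1 is singly bonded to C2, a methylene end with a negative formal charge. In `C/[CH:6]=[CH:5]\CC#N` C6 carries a methyl group, C5 carries a cyanomethyl group, and C6 and C5 are joined by a double bond. The cyano group at the end of that side chain keeps its triple bond in both drawings.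

The step drawn here, read from left to right, is a 1,3-dipolar cycloaddition of a nitrile ylide to an alkene.

Two bonds must form, C9-C6 and C2-C5, while C6-C5 drops to a single bond and C9-N1 drops from a triple to a double bond. C2-N1 is a single bond in both drawings. The product `C[C@H:6]1[C:9](c2ccccc2)=[N:1][CH2:2][C@H:5]1CC#N` has a five-membered ring. Going round it, C9 is joined to C6, C6 to C5, C5 to C2, C2 to N1, and N1 back to C9. The phenyl ring stays on C9, the methyl group on C6 and the cyanomethyl group on C5.

The level is B3LYP-D3(BJ)/def2-SVP in the gas phase, the energies are given in electronic energy and a barrier is counted from the complex of the two partners, unless something else is named. Bond orders are Wiberg bond orders in the IAO basis and charges are IAO charges.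

Where does the transition state lie? 42% of the stretch of the path in which the bonds change lies before the transition state. At the saddle point the atoms to look at are C9 and C6 on one side, C2 and C5 on the other. 42% into the stretch of the path in which the bonds change, the electronic energy at B3LYP-D3(BJ)/def2-SVP in the gas phase stands at 11.0 kcal/mol above the complex of the two partners; C9-C6 is 2.33 Å long (bond order 0.26), C2-C5 is 2.56 Å long (0.23).

How far have the two forming bonds come at the transition state? The two forming bonds have made 25% of their change in bond order at the transition state, on average: by that measure (under 40% early, over 60% late) it is early; where it lies on the way, in per cent of the stretch, is another measure.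

How high is the barrier? The climb comes to a barrier of 11.0 kcal/mol at B3LYP-D3(BJ)/def2-SVP in the gas phase, in electronic energy, above the complex of the two partners. Beside it stands a barrier of 12.8 kcal/mol at ωB97M-V/def2-TZVP//B3LYP-D3(BJ)/def2-SVP in the gas phase, in electronic energy, above the complex of the two partners.

The path runs in one stage.

The atoms to watch on the descent remain C9, C6, C2 and C5. 96% into the stretch of the path in which the bonds change, the electronic energy at B3LYP-D3(BJ)/def2-SVP in the gas phase stands at 42.2 kcal/mol below the complex of the two partners; C9-C6 is 1.72 Å long (bond order 0.90), C2-C5 is 1.75 Å long (0.91).

From the point at 96% of that stretch the energy has 18.8 kcal/mol yet to fall to the minimum at the product end of the path. For the step as a whole the calculation finds a reaction energy of -61.0 kcal/mol at B3LYP-D3(BJ)/def2-SVP in the gas phase, in electronic energy, between the minima at the two ends of the path. For steps of this kind the more reliable ωB97M-V/def2-TZVP puts the reaction energy about 8 kcal/mol lower than B3LYP-D3(BJ)/def2-SVP does, which would make it about -69 kcal/mol for this step.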